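`CC[CH:9]=[N+:3]=[N-:4].C/[N:8]=[CH:7]/CCC#N`

Let us start at the board with the ring of five atoms in which the bonds change: C9, N3, N4, N8 and C7. We write the reaction as drawn, `CC[CH:9]=[N+:3]=[N-:4].C/[N:8]=[CH:7]/CCC#N>>CC[C@H:9]1[N:3]=[N:4][N:8](C)[C@@H:7]1CCC#N`. As drawn, from left to right, this step is a 1,3-dipolar cycloaddition of a diazo compound to an imine. C9 carries an ethyl group and the diazo nitrogens N3 and N4. C7 carries a chain that ends in the cyano group, and N8 carries a methyl group. Two new bonds close the ring: C9-C7 forms and N4-N8 forms. In the same step C9-N3 drops to a single bond and C7-N8 drops to a single bond.

How high is the barrier of this step? What becomes of that number as we change the kind of energy? And from which point on the path do we count it?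

We need a convention for the count: unless the sentence names something else, read every energy as electronic energy at ωB97M-V/def2-TZVP on geometries from B3LYP-D3(BJ)/def2-SVP in the gas phase and every barrier as measured from the separated molecules. Our first number on the board is a barrier that comes to 16.1 kcal/mol in electronic energy above the separated molecules at ωB97M-V/def2-TZVP//B3LYP-D3(BJ)/def2-SVP in the gas phase.

Now we go through the kinds of energy. Zero-point energy is the vibrational energy that a molecule keeps even in its lowest vibrational state. With that term in place, we have a barrier that comes to 17.6 kcal/mol in electronic energy with zero-point energy above the separated molecules at ωB97M-V/def2-TZVP//B3LYP-D3(BJ)/def2-SVP in the gas phase. Next on the board stands a barrier that comes to 16.9 kcal/mol in enthalpy above the separated molecules at ωB97M-V/def2-TZVP//B3LYP-D3(BJ)/def2-SVP in the gas phase. The calculation then brings us to a barrier that comes to 30.6 kcal/mol in free energy (harmonic, 1 atm) above the separated molecules at ωB97M-V/def2-TZVP//B3LYP-D3(BJ)/def2-SVP in the gas phase. Treating the low modes after Grimme, we write a barrier that comes to 31.2 kcal/mol in free energy (low modes after Grimme, 1 atm) above the separated molecules at ωB97M-V/def2-TZVP//B3LYP-D3(BJ)/def2-SVP in the gas phase. Changing the standard state of the harmonic treatment, we reach a barrier that comes to 28.8 kcal/mol in free energy (harmonic, 1 M) above the separated molecules at ωB97M-V/def2-TZVP//B3LYP-D3(BJ)/def2-SVP in the gas phase. The same change with the Grimme treatment leaves us with a barrier that comes to 29.3 kcal/mol in free energy (low modes after Grimme, 1 M) above the separated molecules at ωB97M-V/def2-TZVP//B3LYP-D3(BJ)/def2-SVP in the gas phase.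

Let us now move the zero to the complex of the two partners. From that minimum we find a barrier that comes to 19.4 kcal/mol in electronic energy above the complex of the two partners at ωB97M-V/def2-TZVP//B3LYP-D3(BJ)/def2-SVP in the gas phase. Beside it we put a barrier that comes to 24.4 kcal/mol in free energy (harmonic, 1 atm) above the complex of the two partners at ωB97M-V/def2-TZVP//B3LYP-D3(BJ)/def2-SVP in the gas phase. How far apart do the two zeros lie? Counted from the complex of the two partners the barrier in electronic energy at B3LYP-D3(BJ)/def2-SVP in the gas phase is 4.5 kcal/mol higher than counted from the separated molecules. The depth of the complex is no sharp number here: in a double-zeta basis close partners borrow each other's basis functions, and that lowers both the complex and the transition state by a few kcal/mol against the separated molecules.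

Where does the step lead? The path closes on a reaction energy that comes to -22.8 kcal/mol in electronic energy between the minima at the two ends of the path at B3LYP-D3(BJ)/def2-SVP in the gas phase. We finish with a reaction energy that comes to -27.2 kcal/mol in electronic energy between the minima at the two ends of the path at ωB97M-V/def2-TZVP//B3LYP-D3(BJ)/def2-SVP in the gas phase.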